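I begin with the drawing: `CC[C:4]#[N+:6][C-:5](C)C.COC(=O)[C:1]#[N:7]>>CC[C:4]1=[N:6][C:5](C)(C)[N:7]=[C:1]1C(=O)OC`. Two molecules go in and one comes out. In the first molecule, C4 carries an ethyl group and a triple bond to N6. N6 stands between C4 and C5 and holds the formal plus charge. C5 holds the formal minus charge and carries two methyl groups. In the second molecule, C1 carries the ester group, a methyl ester, and its triple bond goes to N7. N7 has nothing else on it. No hydrogen sits on C4, C5, C1 or N7. That is the left side, and I am sure of it.

Now the right side. The molecule there holds a five-membered ring. Its ring atoms are C4, N6, C5, N7 and C1. Three of them come from the first molecule and two from the second. Two bonds form, C4-C1 and C5-N7. No bond is drawn as breaking. C1-N7 is drawn triple on the left and double on the right, and so is C4-N6. N6 and C5 are joined by a single bond on both sides of the drawing. C5 now carries its two methyl groups, N6 and N7. The ethyl group stays on C4, and the ester group stays on C1.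

As drawn, from left to right, this step is a 1,3-dipolar cycloaddition of a nitrile ylide to a cyano group.

The atoms are settled. On to the energies. Here the level is B3LYP-D3(BJ)/def2-SVP in the gas phase, energies are told in electronic energy and a barrier is measured from the complex of the two partners, save where something else is named. By bond order is meant the Wiberg bond order in the IAO basis.

I watch two pairs of atoms: C4 with C1, and C5 with N7. At 2% of the stretch of the path in which the bonds change, the electronic energy at B3LYP-D3(BJ)/def2-SVP in the gas phase is 1.8 kcal/mol above the complex of the two partners, with C4-C1 at 2.55 Å (bond order 0.09), C5-N7 at 2.66 Å (0.07).

Where does the transition state lie? 28% of the stretch of the path in which the bonds change lies before the transition state.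

How far have the forming bonds come there? The two forming bonds have made 17% of their change in bond order at the transition state, on average: by that measure (under 40% early, over 60% late) it is early; where it lies on the way, in per cent of the stretch, is another measure.

How high is that saddle point? The calculation gives a 3.4 kcal/mol barrier above the complex of the two partners, in electronic energy at B3LYP-D3(BJ)/def2-SVP in the gas phase. Beside it I set a 4.1 kcal/mol barrier above the complex of the two partners, in electronic energy at ωB97M-V/def2-TZVP//B3LYP-D3(BJ)/def2-SVP in the gas phase.

The path has a single stage.

I return to C4 with C1 and C5 with N7. At 75% of the stretch of the path in which the bonds change, the electronic energy at B3LYP-D3(BJ)/def2-SVP in the gas phase is 21.3 kcal/mol below the complex of the two partners, with C4-C1 at 1.69 Å (bond order 0.84), C5-N7 at 1.95 Å (0.67). From the point at 75% of that stretch the energy has 36.3 kcal/mol yet to fall to the minimum at the product end of the path. The calculation puts the step at a -57.6 kcal/mol reaction energy between the minima at the two ends of the path, in electronic energy at B3LYP-D3(BJ)/def2-SVP in the gas phase.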